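Start with what is drawn. The reactant `C[C:8](N)([NH:1][CH:9]=[O:5])[CH3:2]` is built around one saturated carbon, C8. That carbon carries two methyl groups, a free amino group, and the nitrogen N1 of a formamide. N1 is bonded on its other side to the formyl carbon C9, and C9 bears the hydrogen H9 and the oxygen O5. One of the two methyl groups is the labelled one, C2.

The products are three small molecules: carbon monoxide `[C-:9]#[O+:5]`, the amidine `[H]/[N:1]=[C:8](/C)N` and methane `[CH4:2]`. To get there, C9-H9 breaks, C8-C2 breaks and N1-C9 breaks, while C2-H9 forms. In the drawn structures C8-N1 rises to a double bond and C9-O5 to a triple bond. Five of the six named atoms make up a ring at the transition state: C8, N1, C9, H9 and C2. O5 hangs outside it on C9.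

What would one make of this from the structures alone? The forecaster reasoned that nothing in the arrangement helps the transition state. It argued that H9 would have to be pushed onto a saturated methyl carbon while a strong carbon-carbon single bond is cleaved. The forecaster thought that the payoff from carbon monoxide, the amidine and methane would arrive only once the fragments had separated, so it expected a very high barrier. On the sequence, the forecaster assumed that the amide bond and the formyl bond to H9 would loosen jointly as carbon monoxide begins to leave, so C9-H9 should stretch before C2-H9 forms. The methyl group was expected to take up the hydrogen only once its own bond to C8 was largely gone. From that ordering the forecaster concluded that the transition state would be late. It pictured hydrogen delivery and then completion of the carbon-carbon cleavage, so the path should run in two stages through its single saddle.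

Now the path itself, from the reactant end. Two conventions are needed for it: energies are given in electronic energy at B3LYP-D3(BJ)/def2-SVP in the gas phase, unless something else is named, and a barrier is counted from the minimum at the reactant end of the path. Also, the bond orders are of Wiberg's kind, in the IAO basis and the charges are IAO charges.

The place to look near the start of the stretch is the gap between the methyl carbon and the formyl hydrogen, and the bond that holds the methyl group on C8: at 3% of the stretch of the path in which the bonds change the electronic energy at B3LYP-D3(BJ)/def2-SVP in the gas phase is 39.2 kcal/mol above the minimum at the reactant end of the path, with C2-H9 at 2.06 Å (bond order 0.02), C9-H9 at 1.10 Å (0.88), C8-C2 at 2.03 Å (0.82), N1-C9 at 1.37 Å (1.19).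

How high is the top? For the path's own level the calculation gives a barrier in electronic energy above the minimum at the reactant end of the path at B3LYP-D3(BJ)/def2-SVP in the gas phase that comes to 81.9 kcal/mol. A single-point energy on the same geometry yields a barrier in electronic energy above the minimum at the reactant end of the path at ωB97M-V/def2-TZVP//B3LYP-D3(BJ)/def2-SVP in the gas phase that comes to 89.0 kcal/mol. On the height, the blind forecast of 72.0 kcal/mol for the barrier in electronic energy above the minimum at the reactant end of the path at B3LYP-D3(BJ)/def2-SVP in the gas phase was 9.9 kcal/mol too low.

Where on the stretch does that top lie? The transition state comes at 43% of the stretch of the path in which the bonds change. As to its position: the blind forecast that the transition state would be late does not hold: judged by how far the bond changes have come, the transition state is central.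

Past the saddle the thing to watch is where H9 now sits between its two carbons, and what remains of the link from N1 to the departing carbonyl carbon: at 50% of the stretch of the path in which the bonds change the electronic energy at B3LYP-D3(BJ)/def2-SVP in the gas phase is 75.1 kcal/mol above the minimum at the reactant end of the path, with C2-H9 at 1.16 Å (bond order 0.73), C9-H9 at 1.61 Å (0.22), C8-C2 at 2.55 Å (0.11), N1-C9 at 1.58 Å (0.78).

Which of the two bonds to H9 moves ahead of the other? The blind forecast that C9-H9 would change before C2-H9 along the path does not hold: along the path C9-H9 and C2-H9 change together.

That leaves the overall form of the path. The forecast that the path would run in two stages does not hold: the path runs in one stage.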